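`CC(=O)[C@@H:4](C)[C:1]#[N:7]`

Two bonds carry this step: C4-C1 breaks and C4-N7 forms. In the reactant `CC(=O)[C@@H:4](C)[C:1]#[N:7]` the stereocentre C4 bears a methyl group, an acetyl group and the cyano carbon C1, which is triply bonded to the terminal nitrogen N7. In the product `CC(=O)[C@@H:4](C)[N+:7]#[C-:1]` the same two-atom unit is attached to C4 through N7; as drawn, N7 now has a formal positive charge and C1, at the free end, a formal negative one. The triple bond between C1 and N7 is drawn on both sides of the equation, and the acetyl and methyl groups are untouched. The whole change reads `CC(=O)[C@@H:4](C)[C:1]#[N:7]>>CC(=O)[C@@H:4](C)[N+:7]#[C-:1]`. The saddle point and the minima on both sides of it were optimised once, and all other levels are single points on those structures. As for the convention, the level is B3LYP-D3(BJ)/def2-SVP in the gas phase and the energies are given in electronic energy, unless something else is named; a barrier is counted from the minimum at the reactant end of the path.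

What remains open is a set of plain questions. How high is the barrier for passing the two-atom unit from its carbon end to its nitrogen end at C4? What does the dispersion term do to it? What does a change of level do to it when the structures are kept?

The dispersion term comes first: at B3LYP-D3(BJ)/def2-SVP, in electronic energy, the D3(BJ) dispersion term moves the barrier, counted from the minimum at the reactant end of the path, by 0.5 kcal/mol, which counts as about the same. Next comes the other hybrid level with its triple-zeta basis set: set against B3LYP-D3(BJ)/def2-SVP, M06-2X/def2-TZVP//B3LYP-D3(BJ)/def2-SVP lowers the barrier, counted from the minimum at the reactant end of the path, by 4.1 kcal/mol, both in electronic energy in the gas phase. For the range-separated level, set against B3LYP-D3(BJ)/def2-SVP, ωB97M-V/def2-TZVP//B3LYP-D3(BJ)/def2-SVP lowers the barrier, counted from the minimum at the reactant end of the path, by 5.0 kcal/mol, both in electronic energy in the gas phase.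

With the shifts in hand, the barriers themselves can be set out: with the saddle point and the minima on both sides kept as optimised at B3LYP-D3(BJ)/def2-SVP, the barrier in electronic energy above the minimum at the reactant end of the path in the gas phase comes to 61.2 kcal/mol at B3LYP-D3(BJ)/def2-SVP, 61.7 kcal/mol at B3LYP/def2-SVP, 57.1 kcal/mol at M06-2X/def2-TZVP and 56.2 kcal/mol at ωB97M-V/def2-TZVP.

The cost of the product relative to the reactant is a separate question, taken through the levels in the same order. The optimisation level itself yields a reaction energy in electronic energy between the minima at the two ends of the path at B3LYP-D3(BJ)/def2-SVP in the gas phase that comes to 19.3 kcal/mol. Leaving out the dispersion term, the computed value is a reaction energy in electronic energy between the minima at the two ends of the path at B3LYP/def2-SVP//B3LYP-D3(BJ)/def2-SVP in the gas phase that comes to 19.6 kcal/mol. The third level in the series has a reaction energy in electronic energy between the minima at the two ends of the path at M06-2X/def2-TZVP//B3LYP-D3(BJ)/def2-SVP in the gas phase that comes to 19.4 kcal/mol. The series closes with a reaction energy in electronic energy between the minima at the two ends of the path at ωB97M-V/def2-TZVP//B3LYP-D3(BJ)/def2-SVP in the gas phase that comes to 19.7 kcal/mol.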